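Take a look at what is attached to the reacting atoms in `COC(=O)CC[C:9](C)=[O+:2][BH3-:8]>>COC(=O)CC[C@H:9](C)[O:2][BH2:8]`. As drawn, from left to right, this step is a hydride shift from boron to carbon in the Lewis adduct of a borane and a carbonyl compound. What do you see at C9 on the left? C9 carries a methyl group and a chain of two methylene units that ends in a methyl ester group, and it is doubly bonded to O2. O2 bears a formal positive charge and is bonded to B8. And B8? It carries three hydrogens, H8 among them, and bears a formal negative charge. The left side is a ketone bound through its oxygen to borane, neutral overall. Now turn to the right side. Which bond is new? You find the former H8 on C9, in the new bond H8-C9. Which bond is gone? B8-H8 breaks as H8 passes from B8 to C9, leaving B8 with two hydrogens. C9-O2 drops to a single bond. C9 now carries four different groups: the former H8, the methyl group, the chain with the ester group, and O2. The drawing gives this centre a defined configuration. The right side is one neutral molecule: O2 links C9 to B8, and no atom bears a formal charge. One set of geometries, optimised at B3LYP-D3(BJ)/def2-SVP, serves both levels; reaction energies are differences between the reactant and the product, each at its lowest located minimum; the energies are electronic, in the gas phase. The reaction energy of this step is -33.9 kcal/mol at M06-2X/def2-TZVP, -31.4 kcal/mol at ωB97M-V/def2-TZVP; the shift is +2.5 kcal/mol. Within the class, over 253 counted steps, the median shift is +2.2 kcal/mol, with eight of ten between +1.8 kcal/mol and +2.6 kcal/mol; this step, one of those counted, lies inside that span. For a further step of this class, add 2.2 kcal/mol to the value at M06-2X/def2-TZVP, and the result estimates that step's reaction energy at ωB97M-V/def2-TZVP, give or take 0.4 kcal/mol, as far as that span reaches from the median; it is the shift's spread that the margin measures: how near either level comes to the true value is another matter. Applied to this step, the rule turns -33.9 kcal/mol into -31.7 kcal/mol (plus 2.2 kcal/mol), against -31.4 kcal/mol at ωB97M-V/def2-TZVP; the two values lie 0.3 kcal/mol apart, inside the margin.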